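In `CCO[C:2]1=[C:1](C#N)[C@@H:9]2O[C@H:8]1[CH:5]=[CH:4]2>>CCO[c:2]1[c:1](C#N)[cH:9]o[cH:8]1.[CH:4]#[CH:5]`, an ethoxy group stands on C2 and a cyano group on C1, and a double bond joins these two carbons. As drawn, from left to right, this step is a retro-Diels-Alder loss of an alkyne from a 7-oxanorbornadiene to a furan.

What is the molecule on the left? It is `CCO[C:2]1=[C:1](C#N)[C@H:9]2[CH:4]=[CH:5][C@@H:8]1O2`. Its bridgehead carbons C8 and C9 each carry one hydrogen and are linked by three bridges: a single oxygen atom, the pair C2 and C1, and the pair C5 and C4. C8 is bonded to C2 and C5, and C9 is bonded to C1 and C4. C4 and C5 each carry one hydrogen and are joined by a double bond.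

Which bonds are gone, and which are new? C9-C4 breaks, and C8-C5 breaks. No pair of atoms that stands apart on the left is bonded on the right.

What stands on the right? The right side holds two molecules. One is the furan `CCO[c:2]1[cH:8]o[cH:9][c:1]1C#N`, a ring of five atoms. As drawn, C9-C1 rises to a double bond, C2-C8 rises to a double bond, and C1-C2 drops to a single bond. The other is acetylene `[CH:4]#[CH:5]`, in which C5-C4 rises to a triple bond.

Electronic energies in the gas phase are used throughout; reaction energies are differences between the separate, relaxed molecules of the two sides; both levels are run on one set of geometries, from B3LYP-D3(BJ)/def2-SVP. From B3LYP/def2-SVP to B3LYP-D3(BJ)/def2-SVP this step's reaction energy goes from 17.0 kcal/mol to 24.0 kcal/mol; that is a shift of +7.0 kcal/mol. Among the 242 steps counted for this class, the shift has a median of +7.0 kcal/mol, eight of ten from +5.5 kcal/mol to +10.2 kcal/mol; among those counted, this step lies inside that span. As to a further step of the class, add 7.0 kcal/mol to its reaction energy at B3LYP/def2-SVP to estimate the one at B3LYP-D3(BJ)/def2-SVP, usually to within 3.2 kcal/mol (how far that span reaches from its median); that margin is on the change of level alone. Worked on this step, 17.0 kcal/mol plus 7.0 kcal/mol makes 24.0 kcal/mol: the value at B3LYP-D3(BJ)/def2-SVP, to the tenth.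

How often such an estimate holds was counted on some computed cases of the class; for further cases it may hold less often.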